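The two paths start from the same atoms joined in the same way, and they differ in the alkene that they deliver. The path to the Z-alkene is drawn as `CC(C)[C@@H:1]([CH:9]=[CH2:5])[N+:2](C)(C)[O-:7]>>CC(C)/[CH:1]=[CH:9]\[CH2:5][O:7][N:2](C)C`, and the path to the E-alkene as `CC(C)[C@H:1]([CH:9]=[CH2:5])[N+:2](C)(C)[O-:7]>>CC(C)/[CH:1]=[CH:9]/[CH2:5][O:7][N:2](C)C`. The two reactants as drawn are mirror images, but either enantiomer can take either path.

Both drawings can be read the same way. C1 carries an isopropyl group, a hydrogen, the vinyl group built from C9 and C5, and N2. N2 has a formal positive charge and holds two methyl groups as well as O7, which has a formal negative charge. In the same step, C5-O7 forms and C1-N2 breaks. C9-C1 rises to a double bond, and C5-C9 drops to a single bond. The product has C5 as a methylene bonded to O7, and O7 is still bonded to N2, which is neutral as drawn. The isopropyl group stays on C1 throughout.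

The fork lies in the name of the new double bond. In the Z-alkene the isopropyl group and C5 stand on one side of the bond between C1 and C9; in the E-alkene they stand on opposite sides. Three things stay open. What happens to the two changing bonds on the way to each transition state? How high is each barrier from the reactant? And does the name of the alkene leave a mark on the reaction energy?

Bond progress comes first, and it needs a measure: the charges are IAO charges and the bond orders are of Wiberg's kind, in the IAO basis, at B3LYP-D3(BJ)/def2-SVP. Take the E-alkene path. Which of the two drawn bonds has come further at its saddle point? At the E-alkene transition state, C5-O7 is less advanced than C1-N2. Now the same question for the other path, where O7 reaches C5 on the way to the Z-alkene. C1-N2 is further along than C5-O7 at the Z-alkene transition state. Where on the path do these saddle points stand? The transition state is early in both paths.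

Now the energies. What follows is electronic energy at ωB97M-V/def2-TZVP on geometries from B3LYP-D3(BJ)/def2-SVP in the gas phase, with each barrier counted from the reactant at its lowest located minimum, wherever nothing else is named. How high is each barrier on this scale? From the E-alkene path to the Z-alkene path the barrier in electronic energy above the reactant at its lowest located minimum at ωB97M-V/def2-TZVP//B3LYP-D3(BJ)/def2-SVP in the gas phase goes up by 5.2 kcal/mol, from 20.1 kcal/mol to 25.3 kcal/mol. The E-alkene path is favoured over the Z-alkene path, of the paths computed.

The end points are the next question. With the alkene formed and the oxygen bonded to C5, how do the two reaction energies stand? The reaction energy in electronic energy between the reactant and the product, each at its lowest located minimum at ωB97M-V/def2-TZVP//B3LYP-D3(BJ)/def2-SVP in the gas phase on the E-alkene path, -14.5 kcal/mol, and that on the Z-alkene path, -14.2 kcal/mol, are about the same.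

What of the transition states themselves, their bond changes and the charges on the four reacting atoms? The two paths are about the same in the mean share of their change in bond order that the two forming and breaking bonds have made, the charge on C5, the charge on C1, the charge on N2, the charge on O7 and the synchronicity, all at the transition state.

One question remains: how does the pair of barriers look in the energies of the method that supplied the geometries? The barrier in electronic energy above the reactant at its lowest located minimum at B3LYP-D3(BJ)/def2-SVP in the gas phase on the Z-alkene path, 15.0 kcal/mol, is higher than that on the E-alkene path, 10.8 kcal/mol.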